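Which bonds have to be made and broken in `COC(=O)C[C:9]1=[C:3](C)[CH2:1]S[CH2:7]1>>COC(=O)C[c:9]1[c:3](C)[cH:1]s[cH:7]1.[H][H]`? H1-C1 and C7-H7 break, and H1-H7 forms. The step drawn here, read from left to right, is a loss of dihydrogen from a five-membered ring (a 1,4-elimination across the ring). The ring has five members: sulfur stands between C1 and C7, C3 carries the methyl group, and C9 carries the side chain with the ester group. H1 is on C1 and H7 on C7, the two carbons bound to sulfur. In the drawn structures C3-C9 drops to a single bond, while C1-C3 and C9-C7 each rise to a double bond.

Before any barrier for this step is quoted, what has to be known? To begin with, where the structures come from: the saddle point and the minima on both sides were optimised at B3LYP-D3(BJ)/def2-SVP, and every other level named here is a single point on those geometries. Then the convention: throughout, the setting, unless another is named: electronic energy, B3LYP-D3(BJ)/def2-SVP, the gas phase, with a barrier measured from the reactant at its lowest located minimum. The open questions are plain ones. What does each change of level do to the barrier of this one saddle point, and what height does each level report?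

Start with the dispersion term. What does that term do to the barrier? At B3LYP-D3(BJ)/def2-SVP, in electronic energy, the D3(BJ) dispersion term lowers the barrier, counted from the reactant at its lowest located minimum, by 2.0 kcal/mol. Next comes a change in the basis set and nothing else. What is its effect? In electronic energy in the gas phase, the change from B3LYP-D3(BJ)/def2-SVP to B3LYP-D3(BJ)/6-31G(d)//B3LYP-D3(BJ)/def2-SVP raises the barrier, counted from the reactant at its lowest located minimum, by 4.0 kcal/mol. Then a change of both functional and basis set at once. How large is that shift? In electronic energy in the gas phase, the change from B3LYP-D3(BJ)/def2-SVP to PBE0-D3(BJ)/def2-TZVP//B3LYP-D3(BJ)/def2-SVP moves the barrier, counted from the reactant at its lowest located minimum, by 0.8 kcal/mol: the two values count as about the same.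

A shift alone leaves the height itself open. What are the barriers, level by level, in the same order? One set of structures, the saddle point and the minima on both sides as optimised at B3LYP-D3(BJ)/def2-SVP, gives a barrier in electronic energy above the reactant at its lowest located minimum in the gas phase of 61.0 kcal/mol at B3LYP-D3(BJ)/def2-SVP, 63.0 kcal/mol at B3LYP/def2-SVP, 65.0 kcal/mol at B3LYP-D3(BJ)/6-31G(d) and 60.2 kcal/mol at PBE0-D3(BJ)/def2-TZVP.

One question remains: how do the two sides of the step lie against each other at each level? At the geometry's own level, the calculation reports a reaction energy that comes to 16.3 kcal/mol between the separate, relaxed molecules of the two sides, in electronic energy at B3LYP-D3(BJ)/def2-SVP in the gas phase. Next comes a reaction energy that comes to 14.6 kcal/mol between the separate, relaxed molecules of the two sides, in electronic energy at B3LYP/def2-SVP//B3LYP-D3(BJ)/def2-SVP in the gas phase. Then stands a reaction energy that comes to 18.6 kcal/mol between the separate, relaxed molecules of the two sides, in electronic energy at B3LYP-D3(BJ)/6-31G(d)//B3LYP-D3(BJ)/def2-SVP in the gas phase. The last of the four is a reaction energy that comes to 17.1 kcal/mol between the separate, relaxed molecules of the two sides, in electronic energy at PBE0-D3(BJ)/def2-TZVP//B3LYP-D3(BJ)/def2-SVP in the gas phase.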